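Question: for the step `COC(=O)C[N:5]=[N+:3]=[N-:9].O=C(C(F)(F)F)[CH:4]=[CH2:6]>>COC(=O)C[N:5]1[N:3]=[N:9][CH2:6][C@@H:4]1C(=O)C(F)(F)F`, which bonds change, how high is the barrier, and where on the path does the transition state lie?

At the reactant end stand two molecules with no drawn bond between them, the azide `COC(=O)C[N:5]=[N+:3]=[N-:9]` and the alkene `[CH2:6]=[CH:4]C(=O)C(F)(F)F`. In the azide, N5 carries the methylene group that leads to the methyl ester, N3 is the central nitrogen with the formal positive charge, and N9 is the terminal nitrogen with the formal negative charge. In the alkene, C4 carries the carbonyl group with its trifluoromethyl group, and C6 is the methylene end of the double bond.

As drawn, from left to right, this step is a 1,3-dipolar cycloaddition of an azide to an alkene.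

Comparing the two sides of the arrow, two bonds must form: N5-C4 and N9-C6. Each joins an end of the azide to a carbon of the double bond, and N3 takes no new bond. As drawn, N5-N3 drops to a single bond, and C4-C6 drops to a single bond as well. The product holds a five-membered ring made of N5, N3, N9, C6 and C4. In that ring C6 is a methylene group bonded to N9, while C4 keeps its hydrogen and carries N5 and the carbonyl group. The ester group and the trifluoromethyl group are drawn alike on both sides.

What the drawing leaves open is the height of the barrier, the place of the transition state and the energy of the whole step. The setting, unless another is named: electronic energy, B3LYP-D3(BJ)/def2-SVP, the gas phase, with a barrier measured from the complex of the two partners. Charges are IAO charges and bond orders are Wiberg bond orders in the IAO basis. The path runs in one stage.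

The pairs to watch are N5 with C4 and N9 with C6. 26% into the stretch of the path in which the bonds change, the electronic energy at B3LYP-D3(BJ)/def2-SVP in the gas phase stands at 13.9 kcal/mol above the complex of the two partners; N5-C4 is 2.36 Å long (bond order 0.13), N9-C6 is 2.28 Å long (0.19).

Where does the transition state lie? 49% of the stretch of the path in which the bonds change lies before the transition state.

How high is the barrier there? The step has a barrier that comes to 18.5 kcal/mol above the complex of the two partners, in electronic energy at B3LYP-D3(BJ)/def2-SVP in the gas phase. Beside it stands a barrier that comes to 22.3 kcal/mol above the complex of the two partners, in electronic energy at ωB97M-V/def2-TZVP//B3LYP-D3(BJ)/def2-SVP in the gas phase.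

How far along is the transition state in bond order? The two forming bonds have made 39% of their change in bond order at the transition state, on average: by that measure (under 40% early, over 60% late) it is early; where it lies on the way, in per cent of the stretch, is another measure.

In that structure the reacting atoms form a ring of five atoms. Its shape is s-trans: the carbonyl group on C4 has its oxygen on the side of its bond to C4 away from the double bond C4-C6.

On the product side of the transition state, the same pairs of atoms are the ones to read. 99% into the stretch of the path in which the bonds change, the electronic energy at B3LYP-D3(BJ)/def2-SVP in the gas phase stands at 9.1 kcal/mol below the complex of the two partners; N5-C4 is 1.59 Å long (bond order 0.89), N9-C6 is 1.51 Å long (0.97).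

At 99% of that stretch the path is not yet at its end: the energy there lies 8.1 kcal/mol above the minimum at the product end of the path. The step as a whole has a reaction energy that comes to -17.2 kcal/mol between the minima at the two ends of the path, in electronic energy at B3LYP-D3(BJ)/def2-SVP in the gas phase.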